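Begin with the bonds that have to be made and broken, and read them off the labels in `CC(C)O[C:8](=[O:1])[CH:3]=[C:5]=[O:6].c1csc([CH:4]=[O:2])c1>>CC(C)O[C:8]1=[CH:3][C:5](=[O:6])[O:2][C@@H:4](c2cccs2)[O:1]1`. The step drawn here, read from left to right, is a [4+2] cycloaddition of an alpha-oxoketene with a carbonyl compound to a 1,3-dioxin-4-one. Two bonds form, O1-C4 and C5-O2, and you find no bond broken outright: each of the other changes you can read from the drawing is a change of order. What are the two molecules? On the left stands `CC(C)O[C:8](=[O:1])[CH:3]=[C:5]=[O:6]`. Its C3 carries one hydrogen and is joined to two carbons, C5 of the ketene and C8 of the ester group. C8 holds the carbonyl oxygen O1 and the isopropoxy group, while C5 is doubly bonded to both C3 and O6. The partner is `c1csc([CH:4]=[O:2])c1`, the aldehyde of thiophene: C4 bears one hydrogen, is doubly bonded to O2, and is attached to the thiophene ring at a carbon next to sulfur. Which atom goes to which? The ester oxygen O1 bonds to the aldehyde carbon C4, and the aldehyde oxygen O2 bonds to the ketene carbon C5. What happens to the bonds between them? O1-C8 drops to a single bond, C8-C3 rises to a double bond, C3-C5 drops to a single bond, and C4-O2 drops to a single bond. And what is new in `CC(C)O[C:8]1=[CH:3][C:5](=[O:6])[O:2][C@@H:4](c2cccs2)[O:1]1`? It has a six-membered ring holding O1 and O2. C4 now bears both of these ring oxygens, a hydrogen and the thiophene ring, and it is drawn with a defined configuration. The isopropoxy group and the thiophene ring come through unchanged as drawn. On geometries from B3LYP-D3(BJ)/def2-SVP throughout: electronic energies in the gas phase, with barriers from the separated molecules. From B3LYP-D3(BJ)/def2-SVP to B3LYP-D3(BJ)/def2-TZVP this step's barrier goes from 2.3 kcal/mol to 7.7 kcal/mol: by +5.4 kcal/mol. Its class, 56 steps computed alike, has a median of +4.4 kcal/mol for that change, with eight of ten from +3.5 kcal/mol to +5.3 kcal/mol: this step lies over the upper end of that span. For a next step of this class computed alike: add the class's median to the barrier at B3LYP-D3(BJ)/def2-SVP and allow for 0.9 kcal/mol: in eight of ten or more of these steps the sum lay that near the barrier at B3LYP-D3(BJ)/def2-TZVP. On this step itself 2.3 kcal/mol with the median added gives 6.7 kcal/mol, 1.0 kcal/mol from the 7.7 kcal/mol at B3LYP-D3(BJ)/def2-TZVP: outside that allowance; without the median added the miss is 5.4 kcal/mol; this step is one of the 56 steps counted.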